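Begin with the ring of atoms in which the bonds change, six of them at the saddle point, and read them off the reaction as drawn: `[H]/[N:3]=[CH:6]/[CH:7]=[CH:1]/O.C=[CH:8]C>>C=[C:8](C)[CH:1](O)/[CH:7]=[CH:6]\[NH2:3]`. A class here gathers steps in which the same bonds change; in this step a carbon-carbon bond forms, a hydrogen-nitrogen bond forms, a carbon-hydrogen bond breaks, a carbon-carbon single bond becomes a double bond, a carbon-carbon double bond becomes a single bond and a carbon-nitrogen double bond becomes a single bond; its fellow members are steps that start from two molecules, from a public data set, recomputed here. In the steps of one class the same bonds change and the same ones share an atom; the members have at most 9 non-hydrogen atoms.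

What do you have on the left? One molecule is an open chain of five heavy atoms. A hydroxyl group sits on C1, a double bond joins C1 and C7, a single bond joins C7 and C6, and a double bond joins C6 and N3. C1, C7 and C6 each carry one hydrogen, and N3 carries one as well. The other molecule is propene. Its reacting atom is the middle carbon, C8, which carries H8, a methyl group and a double bond to the methylene end.

Which atoms make up the ring? C1, C7, C6 and N3 come from the chain, C8 and H8 from propene. And what happens to them? C1-C8 forms and joins the two molecules. C8-H8 breaks, and N3-H8 forms. Along the chain, N3-C6 drops to a single bond, C7-C6 rises to a double bond and C1-C7 drops to a single bond.

What is new in the product? C1 bears C8 beside its hydroxyl group and its hydrogen, C8 bears C1 where H8 stood, and N3 bears two hydrogens as an amino group.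

One level throughout, B3LYP-D3(BJ)/def2-SVP, geometries and harmonic frequencies included; 298.15 K, ideal gases at 1 atm each; in this class two molecules meet at the saddle point; each barrier is taken from the separated molecules. To reach a free energy of activation the electronic barrier is corrected for zero-point energy, for thermal enthalpy and, through minus the temperature times its change, for entropy. This step's barrier is 31.7 kcal/mol in electronic energy and 42.8 kcal/mol in free energy: a correction of +11.1 kcal/mol. At the saddle point the two partners travel and tumble as one body; the free motion that is lost shows in the entropy term, +13.1 kcal/mol by itself. In the 48 steps counted for this class the median correction is +10.1 kcal/mol, four in five from +8.0 kcal/mol to +11.2 kcal/mol; this step's correction lies inside that range. With only the electronic barrier of a further step in hand: add 10.1 kcal/mol, keep 2.1 kcal/mol as margin; at least four of five counted steps lay inside. Here: 31.7 kcal/mol plus 10.1 kcal/mol makes 41.8 kcal/mol, against 42.8 kcal/mol computed: 1.0 kcal/mol apart, inside the margin. This step's electronic barrier is better taken from ωB97M-V/def2-TZVP, which on the same geometries gives 38.8 kcal/mol.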